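How high is the barrier for this step, and how far does that number differ from one level of theory to another?

The bonds to make and break can be read off the reaction as drawn, `C/[CH:9]=[NH+:4]\[C-:3](N)C#N.[CH4:6]>>C[CH:9]([NH:4][CH:3](N)C#N)[CH3:6]`: C3-H6 forms, C9-C6 forms, C6-H6 breaks, and C9-N4 drops to a single bond. So the methane carbon C6 hands its hydrogen H6 to C3, the carbon that carries the amino group, the cyano group and the negative formal charge, and C6 ends up bonded to C9. N4, with the positive formal charge in the reactant, ends as a neutral amine nitrogen between C9 and C3. All of this happens in the same step, through one saddle point.

The saddle point and the minima on both sides were optimised at B3LYP-D3(BJ)/def2-SVP, and every other level here is a single point on those geometries. Two questions stay open. How high does the saddle point lie above the separated molecules, and what number does each level attach to it?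

What follows is electronic energy at B3LYP-D3(BJ)/def2-SVP in the gas phase wherever nothing else is named, with each barrier counted from the separated molecules. The calculation arrives at a 44.1 kcal/mol barrier in electronic energy above the separated molecules at B3LYP-D3(BJ)/def2-SVP in the gas phase.

Next comes the level that leaves out the dispersion term: on the same geometries, it carries a 48.9 kcal/mol barrier in electronic energy above the separated molecules at B3LYP/def2-SVP//B3LYP-D3(BJ)/def2-SVP in the gas phase. At B3LYP-D3(BJ)/def2-SVP, in electronic energy, the D3(BJ) dispersion term lowers the barrier, counted from the separated molecules, by 4.8 kcal/mol.

The last level differs in both functional and basis set. On the same geometries, it comes to a 45.6 kcal/mol barrier in electronic energy above the separated molecules at M06-2X/def2-TZVP//B3LYP-D3(BJ)/def2-SVP in the gas phase. Set against B3LYP-D3(BJ)/def2-SVP, M06-2X/def2-TZVP//B3LYP-D3(BJ)/def2-SVP raises the barrier, counted from the separated molecules, by 1.5 kcal/mol, both in electronic energy in the gas phase.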